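Read from the left side of `C=C/[CH:4]=[N+:8](/C)[CH2-:9].CO[C:6]#[C:2]C>>C=C[C@@H:4]1[N:8](C)[CH2:9][C:2](C)=[C:6]1OC`, the azomethine ylide `C=C/[CH:4]=[N+:8](\[CH2-:9])C` carries a vinyl group on C4 and a methyl group on N8, while C9 is an unsubstituted methylene end; the alkyne `C[C:2]#[C:6]OC` carries a methoxy group on C6 and a methyl group on C2.

As drawn, from left to right, this step is a 1,3-dipolar cycloaddition of an azomethine ylide to an alkyne.

In the ylide, C4 and N8 are joined by a double bond; N8 bears a formal positive charge and C9 a formal negative charge, and the molecule as a whole is neutral. C6 and C2 are joined by a triple bond. C4 and C9 are the two ends of the ylide's three-atom chain, and these two carbons take up the new bonds to the alkyne carbons. The product `C=C[C@H:4]1[C:6](OC)=[C:2](C)[CH2:9][N:8]1C` is a single molecule holding a five-membered ring of C4, N8, C9, C2 and C6. Two bonds are new on the product side: C4-C6 forms, and C9-C2 forms. As drawn, no bond between two atoms is lost outright. C4-N8 drops to a single bond, and C6-C2 drops to a double bond. Both formal charges are gone, and N8 is a neutral amine nitrogen in the ring. C4 is a stereocentre in the product, drawn with one configuration.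

The class is one in which two molecules become one; both reaction energies are differences between the separate, relaxed molecules of the two sides, product side less reactant side; the level is B3LYP-D3(BJ)/def2-SVP in the gas phase, for geometries and harmonic frequencies too; free energies are for ideal gases at 298.15 K, each species at 1 atm. This step has an electronic reaction energy of -83.3 kcal/mol; in free energy it stands at -63.3 kcal/mol: a correction of +20.0 kcal/mol. By itself the entropy term is +16.8 kcal/mol: of two molecules' translation and rotation only one molecule's is left in the product; beside the entropy term stands +3.2 kcal/mol of zero-point energy and thermal enthalpy. Class aside, over 22,021 computed steps in which two molecules become one, none larger than 28 non-hydrogen atoms, the median correction is +18.1 kcal/mol, four in five from +16.1 kcal/mol to +19.7 kcal/mol; without a class to go by, the estimate is the electronic reaction energy plus 18.1 kcal/mol, give or take 2.0 kcal/mol. That count is mostly of cycloadditions, though, and a whole class of any kind can lie outside its margin, often at about 15 kcal/mol. +17.9 kcal/mol is the median correction of 482 counted steps of this one class; four in five of them lie from +16.3 kcal/mol to +19.5 kcal/mol; the step told here stands over that range. On a further step of the class the estimate of the reaction energy in free energy is its electronic reaction energy plus 17.9 kcal/mol, give or take 1.6 kcal/mol, that range's farthest reach from its median; the two margins come from how far the corrections scatter; the error of the level itself is in neither. On this step, by the count of molecules alone, -83.3 kcal/mol plus 18.1 kcal/mol gives -65.2 kcal/mol, 1.9 kcal/mol from the computed -63.3 kcal/mol: inside the count's margin of 2.0 kcal/mol. With the class known, -83.3 kcal/mol plus 17.9 kcal/mol comes to -65.4 kcal/mol, which leaves 2.1 kcal/mol to the computed -63.3 kcal/mol, outside the class's margin of 1.6 kcal/mol; the nearer estimate is the coarser one.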